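`C[C:1](C)=[C:7](O)C[N:2]=[C:9]=O`

Look at the groups around the reacting atoms: C1 carries two methyl groups, C7 carries a hydroxyl group and a methylene carbon, and that methylene carbon joins C7 to N2 of an isocyanate group, with C9 as its central carbon: `C[C:1](C)=[C:7](O)C[N:2]=[C:9]=O>>C[C:1]1(C)[C:9](=O)[N:2]2C[C:7]21O`. In this step, as in every member of its class, a carbon-carbon bond forms, a carbon-nitrogen bond forms, a carbon-carbon double bond becomes a single bond and a carbon-nitrogen double bond becomes a single bond; the members are steps that start from one molecule, all from a public data set and recomputed here. For the class it counts which bonds change and which of them share an atom, nothing else in the molecule; no member has more than 9 non-hydrogen atoms. What do you have on the left? One open chain: an enol, its carbon-carbon double bond between C1 and C7, with the isocyanate at the other end. Which bonds change? C1-C9 forms, between the carbon with the two methyl groups and the central carbon of the isocyanate. C7-N2 forms, between the carbon with the hydroxyl group and the isocyanate nitrogen. C7-C1 drops to a single bond, and N2-C9 drops to a single bond. And what is new on the right, in `C[C:1]1(C)[C:9](=O)[N:2]2C[C:7]21O`? You get two rings that share the new bond C7-N2: a four-membered ring of C1, C9, N2 and C7, and a three-membered ring of N2, C7 and the methylene carbon. C9 is now an amide carbonyl carbon, N2 bears three carbon atoms, C1 bears four, and C7 bears a nitrogen and a hydroxyl group at once. Electronic energies in the gas phase, barriers from the minimum at the reactant end of the path; both levels on geometries from B3LYP-D3(BJ)/def2-SVP. -4.1 kcal/mol: by so much this step's barrier moves from M06-2X/def2-TZVP, 43.1 kcal/mol, to ωB97M-V/def2-TZVP, 39.0 kcal/mol. In its class, 91 steps computed alike, the same change comes to -1.3 kcal/mol in the median and to between -2.8 kcal/mol and +0.5 kcal/mol in eight of ten: this step lies under the lower end of that span. The class's median move, -1.3 kcal/mol, is smaller than the allowance, so it is the allowance that counts; what carries over to a next step computed alike is the barrier at M06-2X/def2-TZVP plus the class's median, with an allowance of 1.8 kcal/mol, as an estimate of the barrier at ωB97M-V/def2-TZVP: in the class itself that held for eight of ten or more of the steps. With nothing added this step's barriers at M06-2X/def2-TZVP and at ωB97M-V/def2-TZVP lie 4.1 kcal/mol apart; adding the median gives 41.8 kcal/mol and leaves 2.8 kcal/mol: outside the allowance. This step belongs to the 91 steps counted.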